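Student: I have this nitrile ylide and this cyano compound in front of me; how do I read what happens between them?

Tutor: Take it slowly, and start from the drawing. Here is the reaction, with labels on the reacting atoms: `Fc1cc(F)cc([C:7]#[N+:5][CH2-:1])c1.CN(C)C(=O)[C:8]#[N:9]>>CN(C)C(=O)[C:8]1=[N:9][CH2:1][N:5]=[C:7]1c1cc(F)cc(F)c1`. Look at the left-hand partner first. C7 carries the aromatic ring with its two fluorine atoms, and N5 stands between C7 and C1. N5 bears the positive formal charge, and C1, a methylene end, bears the negative one. Now the other partner. C8 carries the carbonyl carbon of the dimethylamide group and is joined to N9 by a triple bond, so N9 is a terminal nitrogen with no substituent.

The right-hand side of the drawing holds a five-membered ring. Walk round it and you meet C1, N5, C7, C8 and N9, and then C1 again. Two bonds form: C7-C8 joins the carbon bearing the aromatic ring to the carbon bearing the amide group, and C1-N9 joins the methylene end to the nitrogen of the cyano group. C8-N9 and N5-C7 are each drawn triple on the left and double on the right. As drawn, from left to right, this step is a 1,3-dipolar cycloaddition of a nitrile ylide to a cyano group.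

That much anyone can read off the drawing. Before we go on, two conventions. Unless the sentence names something else, read every energy as electronic energy at B3LYP-D3(BJ)/def2-SVP in the gas phase and every barrier as measured from the complex of the two partners. Bond orders are Wiberg bond orders in the IAO basis and charges are IAO charges.

The drawing leaves three things open: where the transition state stands, how high it is, and how far the two forming bonds have come there. Now follow the path from the reactant end to the product end. Where does the transition state lie? The transition state is reached at 39% of the stretch of the path in which the bonds change. The path has a single stage.

How high is that point? The calculation finds a 7.6 kcal/mol barrier above the complex of the two partners, in electronic energy at B3LYP-D3(BJ)/def2-SVP in the gas phase. Beside it stands a 9.2 kcal/mol barrier above the complex of the two partners, in electronic energy at ωB97M-V/def2-TZVP//B3LYP-D3(BJ)/def2-SVP in the gas phase.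

How far have the two forming bonds come at this transition state? The two forming bonds have made 24% of their change in bond order at the transition state, on average: by that measure (under 40% early, over 60% late) it is early; where it lies on the way, in per cent of the stretch, is another measure.

Then keep your eye on the atom pairs C7 and C8, and C1 and N9. Once 50% of the stretch of the path in which the bonds change lies behind, the electronic energy at B3LYP-D3(BJ)/def2-SVP in the gas phase has come to 6.0 kcal/mol above the complex of the two partners; C7-C8 measures 2.10 Å (bond order 0.41), C1-N9 measures 2.21 Å (0.37).

Look again at the same four atoms, C1, C7, C8 and N9. Once 99% of that stretch lies behind, the energy has come to -44.5 kcal/mol; C7-C8 measures 1.59 Å (bond order 0.96), C1-N9 measures 1.53 Å (0.97).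

From the point at 99% of that stretch the energy has 10.3 kcal/mol yet to fall to the minimum at the product end of the path. The calculation puts the step at a reaction energy of -54.8 kcal/mol between the minima at the two ends of the path, in electronic energy at B3LYP-D3(BJ)/def2-SVP in the gas phase.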